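Take the bonds that have to be made and broken, by their atom labels, straight from the reaction as drawn: `O=[c:1]1[o:7][c:8](-c2ccccc2)[n:6][n:3]1-c1cc(F)cc(F)c1>>O=[C:1]=[O:7].Fc1cc(F)cc([N-:3][N+:6]#[C:8]c2ccccc2)c1`. The step drawn here, read from left to right, is a loss of carbon dioxide from a 1,3,4-oxadiazol-2(3H)-one to a nitrile imine.

Which bonds go? C8-O7 breaks and N3-C1 breaks, and you will find no other bond lost. Which new bonds join atoms that started apart? None: every pair of atoms bonded on the right is already bonded on the left. The remaining two changes on your list are changes of bond order, at C8-N6 and at C1-O7.

Now look at the reactant, `O=[c:1]1[o:7][c:8](-c2ccccc2)[n:6][n:3]1-c1cc(F)cc(F)c1`. It is a five-membered ring, and you can walk around it: C1, O7, C8, N6, N3 and back to C1. Written with localised bonds, the ring has a double bond between C8 and N6, and its other bonds are single. C1 also carries the carbonyl oxygen. What sits at the reacting atoms? C8 bears a phenyl group, and N3 bears a difluorophenyl group, whose two fluorine atoms stand meta to the carbon attached to N3. O7 and N6 carry nothing beyond their ring neighbours.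

Where does each atom end up? C1 leaves with both of its oxygens: C1-O7 rises to a double bond, and this fragment is carbon dioxide, `O=C=O`. The other fragment, `Fc1cc(F)cc([N-:3][N+:6]#[C:8]c2ccccc2)c1`, is an open chain with a triple bond at C8-N6. Its C8 bears the phenyl group, N6 has a formal positive charge, and N3 has a formal negative charge and bears the difluorophenyl group.

The geometries come from B3LYP-D3(BJ)/def2-SVP; the barriers, electronic energies in the gas phase, count from the reactant at its lowest located minimum. +0.2 kcal/mol: by so much this step's barrier moves from B3LYP/def2-SVP, 52.8 kcal/mol, to B3LYP-D3(BJ)/def2-SVP, 53.0 kcal/mol. For that change the class's median is +0.1 kcal/mol over 54 steps computed alike; eight of ten lie between -0.1 kcal/mol and +0.2 kcal/mol; this step lies at the upper edge of that span. Between B3LYP/def2-SVP and B3LYP-D3(BJ)/def2-SVP the class's median move is small, +0.1 kcal/mol: on a next step of this class computed alike it is the allowance that counts: 0.2 kcal/mol around the barrier at B3LYP/def2-SVP with the median added, as in eight of ten or more of these steps. This step's own sum, 52.9 kcal/mol, misses its barrier at B3LYP-D3(BJ)/def2-SVP by 0.1 kcal/mol: within the allowance; without the median added the miss is 0.2 kcal/mol; this step is one of the 54 steps counted.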